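`Cl[C:8]#[N+:1][N-:4]c1ccccc1.C[C:2]#[C:3]c1ccco1>>C[c:2]1[n:4](-c2ccccc2)[n:1][c:8](Cl)[c:3]1-c1ccco1`

`c1ccc([N-:4][N+:1]#[CH:8])cc1.C[C:2]#[C:3]c1ccco1>>C[c:2]1[n:4](-c2ccccc2)[n:1][cH:8][c:3]1-c1ccco1`

The two reactions shown share their class: either one, taken from left to right as drawn, is a 1,3-dipolar cycloaddition of a nitrile imine to an alkyne.

The single change between the two structures is the atom on C8: chlorine in the chloro member, hydrogen in the hydrogen member. The left-hand side of each reaction has two molecules. One is a nitrile imine, a chain of C8, N1 and N4 with a triple bond C8-N1, a positive formal charge on N1, a negative formal charge on N4 and a phenyl group on N4. The other is an alkyne with a triple bond C3-C2, a methyl group on C2 and a furyl group on C3. The right-hand side has one molecule, a five-membered ring of the atoms C2, N4, N1, C8 and C3, with no formal charges. Two bonds form, in both members: C8-C3 joins the carbon end of the chain to the alkyne carbon bearing the furyl group, and N4-C2 joins the nitrogen end to the alkyne carbon bearing the methyl group. The triple bonds C8-N1 and C3-C2 are gone, and each of these atom pairs is a ring bond on the right-hand side. The varied group sits directly on C8, an atom whose bonds change. On the left-hand side C8 is the end of the chain; on the right-hand side it is the ring carbon between N1 and C3.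

The four reaction energies are electronic energies, computed for the gas phase; reaction energies are ranked with their signs, the more negative being the lower, and not ranked at 1.0 kcal/mol or less apart; structures are not part of the comparison: reactants and products are those optimised at B3LYP-D3(BJ)/def2-SVP for both levels; both reaction energies are defined alike: the difference between the separate, relaxed molecules of the two sides, with the left-hand side subtracted.

At B3LYP-D3(BJ)/def2-SVP the reaction energy of the chloro member is -111.6 kcal/mol and that of the hydrogen member -105.5 kcal/mol; the chloro member's reaction energy is the lower of the two, by 6.1 kcal/mol.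

The reaction energies at B3LYP-D3(BJ)/def2-TZVP are -102.9 kcal/mol (the chloro member) and -97.6 kcal/mol (the hydrogen member): a difference of 5.3 kcal/mol, and the chloro member lies lower.

The difference, the hydrogen member's reaction energy less the chloro member's, is itself a reaction energy: that of a formal exchange, the hydrogen member's reaction run forwards and the chloro member's run backwards.

Between B3LYP-D3(BJ)/def2-SVP and B3LYP-D3(BJ)/def2-TZVP the shifts in reaction energy are +8.7 kcal/mol for the chloro member, +7.9 kcal/mol for the hydrogen member; with its sign, the difference is +6.1 kcal/mol before and +5.3 kcal/mol after the change, 0.8 kcal/mol apart.

Within the class (114 counted pairs from 136 reactions), a reaction energy shifts by 8.6 kcal/mol in the median, a difference by 0.5 kcal/mol (sizes only); eight in ten differences change by 0.9 kcal/mol at most; of 87 pairs with a lower member at B3LYP-D3(BJ)/def2-SVP, that member is still the lower at B3LYP-D3(BJ)/def2-TZVP in 85, the other one in none, and the call is too close in 2; that count includes this pair.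

If the pair is a new one of this class, the difference at B3LYP-D3(BJ)/def2-TZVP can be put equal to the one at B3LYP-D3(BJ)/def2-SVP, a rule that is off by 0.9 kcal/mol or less eight times out of ten; the ranking is kept in 85 of 87 ranked pairs; one reaction energy alone shifts by 8.6 kcal/mol in the median, at least double the 0.5 kcal/mol of a difference; agreement between the two settings is counted; the accuracy of either level is a separate matter.

This pair: a change of 0.8 kcal/mol in the difference, within the 0.9 kcal/mol that covers eight pairs in ten; the chloro member stays the lower member, at B3LYP-D3(BJ)/def2-SVP and at B3LYP-D3(BJ)/def2-TZVP.

How often such an estimate holds was counted on some computed cases of the class; for further cases it may hold less often.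

With the geometries unchanged, a better level, ωB97M-V/def2-TZVP, gives reaction energies of -115.7 kcal/mol for the chloro member and -108.8 kcal/mol for the hydrogen member.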